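`[H]/N=[C:7](\NC[C:3](=C)[CH2:6]C)[NH2:2]`

C7 carries three nitrogens: an imine nitrogen with its hydrogen, the amino nitrogen N2, and a third nitrogen whose methylene group links it to C3. C3 is the inner carbon of a terminal alkene, with a methylene end on its double bond. Besides the linking methylene group, C3 bears C6, itself a methylene group with a methyl group on it, so an ethyl group stands on C3 in the reactant. The two reacting centres are thus joined through one nitrogen and one methylene group, a chain that stays in place throughout.

The reaction as drawn is `[H]/N=[C:7](\NC[C:3](=C)[CH2:6]C)[NH2:2]>>[H]/N=[C:7](\NC[C:3](=C)[NH2:2])[CH2:6]C`. The ethyl group ends up on C7 and the amino group N2 on C3, while the imine nitrogen, the linking chain and the alkene stay as they were. C6-C7 and C3-N2 form; C6-C3 and C7-N2 break. All of this happens in the same step, and at the transition state the reacting atoms form a ring of four atoms. What the drawn structures leave open is how high the path climbs, where the transition state lies and how the four bond changes are spaced along the way.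

Throughout, energies are given in electronic energy at B3LYP-D3(BJ)/def2-SVP in the gas phase, unless something else is named, and a barrier is counted from the minimum at the reactant end of the path. Likewise, charges are IAO charges and bond orders are Wiberg bond orders in the IAO basis.

The atom to look at is C3, with C3-N2 and C6-C3 on it. 50% into the stretch of the path in which the bonds change, the electronic energy at B3LYP-D3(BJ)/def2-SVP in the gas phase stands at 96.2 kcal/mol above the minimum at the reactant end of the path; C6-C7 is 2.42 Å long (bond order 0.20), C3-N2 is 1.47 Å long (0.93), C6-C3 is 2.54 Å long (0.18), C7-N2 is 1.49 Å long (0.85).

How high is the barrier? The climb comes out as a barrier of 96.3 kcal/mol in electronic energy above the minimum at the reactant end of the path at B3LYP-D3(BJ)/def2-SVP in the gas phase. Beside it stands a barrier of 99.9 kcal/mol in electronic energy above the minimum at the reactant end of the path at ωB97M-V/def2-TZVP//B3LYP-D3(BJ)/def2-SVP in the gas phase.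

Where does the transition state lie? The transition state lies at 52% of the stretch of the path in which the bonds change. How much of the change in bond order has been made there? The four forming and breaking bonds have made 54% of their change in bond order at the transition state, on average: by that measure (under 40% early, over 60% late) it is central; where it lies on the way, in per cent of the stretch, is another measure. Of the two new bonds, which has come further at the transition state? At the transition state, C6-C7 is less advanced than C3-N2. And of the two bonds that break? C6-C3 is further along than C7-N2 at the transition state.

The atom to look at next is C7, with C6-C7 and C7-N2 on it. 75% into the stretch of the path in which the bonds change, the electronic energy at B3LYP-D3(BJ)/def2-SVP in the gas phase stands at 85.5 kcal/mol above the minimum at the reactant end of the path; C6-C7 is 1.82 Å long (bond order 0.74), C3-N2 is 1.46 Å long (0.97), C6-C3 is 2.86 Å long (0.01), C7-N2 is 1.58 Å long (0.71).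

At 75% of that stretch the path is not yet at its end: the energy there lies 83.4 kcal/mol above the minimum at the product end of the path. The reaction comes with a 2.1 kcal/mol reaction energy in electronic energy between the minima at the two ends of the path at B3LYP-D3(BJ)/def2-SVP in the gas phase.

Do the four bonds change together or one after the other? Along the path C3-N2 changes before C6-C3, and along the path C6-C7 changes before C7-N2. At what points of the stretch do the bonds reach the middle of their change? C3-N2 reaches half of its change at 16% of the stretch of the path in which the bonds change, and C6-C3 reaches half of its change at 34% of that stretch. Then, C6-C7 reaches half of its change at 64% of that stretch, and C7-N2 reaches half of its change at 83% of that stretch. The path has a single stage.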